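`C[BH-:3](C)[N+:2](C(F)(F)F)=[C:1](C)C>>C[B:3](C)[N:2](C(F)(F)F)[CH:1](C)C`

`C[BH-:3](C)[N+:2](C(F)F)=[C:1](C)C>>C[B:3](C)[N:2](C(F)F)[CH:1](C)C`

The pair shown is made of two reactions of a single class: each time, from left to right as drawn, a hydride shift from boron to carbon in the Lewis adduct of a borane and an imine.

The trifluoromethyl member and the difluoromethyl member share one reacting core. The left-hand side of each reaction is a single molecule in which boron B3 carries two methyl groups and the hydrogen H3 and is bonded to nitrogen N2. B3 bears a formal negative charge and N2 a formal positive charge, and N2 is joined by a double bond to C1, which carries two methyl groups. The right-hand side of each reaction is again a single molecule, now with no formal charges: B3 has lost H3, and C1 carries the former H3 beside its two methyl groups. H3-C1 is the new bond, B3-H3 is lost, and C1-N2 drops to a single bond. The one group that is changed stands on N2: in the trifluoromethyl member it is a trifluoromethyl group, with three fluorines on its carbon, and in the difluoromethyl member a difluoromethyl group, with two fluorines and one hydrogen on its carbon. On both sides of each reaction, that carbon is bonded directly to N2, one end of C1-N2 and a neighbour of both C1 and B3.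

Lower means further towards the negative; at 1.0 kcal/mol or less apart, two reaction energies are too close to call; either member's reaction energy is a difference between the reactant and the product, each at its lowest located minimum: right-hand side less left-hand side; what is compared throughout is the reaction energy at B3LYP-D3(BJ)/def2-SVP in the gas phase; neither kind of energy has structures of its own: structures and harmonic frequencies are those of B3LYP-D3(BJ)/def2-SVP; a molecule's zero-point-corrected energy takes in, beside the electronic energy, the energy that its harmonic vibrations keep at absolute zero. In electronic energy the reaction energy of the trifluoromethyl member is -41.1 kcal/mol and that of the difluoromethyl member -36.3 kcal/mol, so that the trifluoromethyl member lies 4.8 kcal/mol lower. The trifluoromethyl member's reaction energy in the zero-point-corrected energy amounts to -39.0 kcal/mol, the difluoromethyl member's to -34.3 kcal/mol, so that the trifluoromethyl member lies 4.7 kcal/mol lower. Run the difluoromethyl member's reaction forwards and the trifluoromethyl member's backwards, on paper: the energy of that exchange is the difluoromethyl member's reaction energy less the trifluoromethyl member's. Between electronic energy and the zero-point-corrected energy the shifts in reaction energy are +2.1 kcal/mol for the trifluoromethyl member, +2.0 kcal/mol for the difluoromethyl member; the difference reads +4.8 kcal/mol in electronic energy and +4.7 kcal/mol in the zero-point-corrected energy and so changes by 0.1 kcal/mol. The count for this class covers 130 pairs built from 95 reactions: signs aside, the median is 2.0 kcal/mol for a reaction energy's shift and 0.2 kcal/mol for a difference's change, and 0.4 kcal/mol bounds the change in eight pairs out of ten; for the 86 pairs that can be ranked in electronic energy, the ranking in the zero-point-corrected energy is the same in 80, reversed in none and too close to call in 6; the pairs counted for the class include this pair. In the case of one more pair from this class, the difference in electronic energy is kept as the estimate in the zero-point-corrected energy, with 0.4 kcal/mol either way covering eight cases out of ten; the lower member stays the lower in 80 of 86 pairs that can be ranked; single reaction energies are shifted at least twice as much, 2.0 kcal/mol against 0.2 kcal/mol in the median; what is measured is the change of the kind of energy, not the error of the harmonic treatment. This pair's own difference changes by 0.1 kcal/mol between the two settings, within the rule's 0.4 kcal/mol; and the trifluoromethyl member keeps the lower reaction energy from electronic energy to the zero-point-corrected energy.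

How often such an estimate holds was counted on some computed cases of the class; for further cases it may hold less often.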